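The reactant is a six-membered ring holding two adjacent nitrogen atoms, two methyl groups and one ring methylene group; the product is an open chain that ends in a formally negative carbon beside a formally positive nitrogen.

`CC1=N[NH:4][CH2:5][C:3](C)=C1>>[H]/[C-:5]=[NH+:4]/N=C(C)\C=[CH:3]\C`

As drawn, C5-C3 breaks, C5-H5 breaks and C3-H5 forms.

Atom by atom, the IAO charge, at B3LYP-D3(BJ)/def2-SVP, in e at the reactant end of the path, then at the transition state, then at the product end: N4 -0.24, -0.07, -0.06; C5 -0.15, -0.22, -0.33; H5 0.09, 0.20, 0.17; C3 0.04, -0.16, -0.08.

C3 is the ring carbon that carries a methyl group and is doubly bonded to the neighbouring ring carbon, and among the named atoms C3 has become more negative by 0.20 e on the way to the transition state, more than any other. N4 is the ring nitrogen that bears a hydrogen and stands between the methylene carbon and the imine nitrogen, and the largest shift toward positive charge among the named atoms on the way to the transition state is N4's: 0.17 e.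

Bond by bond, the Wiberg order (IAO basis, at B3LYP-D3(BJ)/def2-SVP) at the reactant end of the path, the transition state, the product end: C3-H5 0.00, 0.23, 0.89; C5-H5 0.92, 0.70, 0.05; C5-C3 1.00, 0.38, 0.05; C5-N4 1.00, 1.48, 1.71.

Over the bonds that form or break (C3-H5, C5-H5 and C5-C3), and not over those that only change their order, the synchronicity at the transition state comes to 0.65; at 1 all of them would have gone through the same share of their change in bond order.

H5 is one of the two hydrogens of the ring methylene group, and in the product it stands on the alkene carbon beside the methyl group. The transition state has a single imaginary frequency of 855i cm-1; of the stretching of the three forming and breaking bonds in that mode C3-H5 makes up the largest share, 82%.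

Two of the changing bonds end at C3, the bond to the methylene carbon and the bond to the arriving hydrogen. Reactant end of the path, transition state, product end: in that order, the sum of the Wiberg orders of the changing bonds that end at one atom: C3 (C3-H5 and C5-C3): 1.00, 0.61, 0.94, the transition state's the lowest of the three.

For this opening of the ring at C5-C3 with passage of H5, the calculation gives a barrier in electronic energy above the minimum at the reactant end of the path at ωB97M-V/def2-TZVP//B3LYP-D3(BJ)/def2-SVP in the gas phase that comes to 90.0 kcal/mol.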